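Let us begin with what the forecaster had on the desk. It saw the two structures, the bonds that change, the level and the medium, and it saw no number from the calculation. As drawn, from left to right, this step is a [2+2] cycloaddition of two ketenes to a 4-alkylidene beta-lactone (the diketene type). Partner A is `CO[CH:8]=[C:5]=O`, which bears C5 and C8, and partner B is `CC(F)=[C:6]=[O:2]`, which bears O2 and C6.

Look at the drawings with me. Partner A carries a methoxy group on C8, and C5 is bonded to C8 and to an oxygen. In partner B, C6 is bonded to O2 and to a carbon that carries a methyl group and a fluorine. The product is drawn with a four-membered ring. Its ring atoms are C8, C5, O2 and C6. You can read off that C8-C6 and C5-O2 are new bonds. C8-C5 drops to a single bond, and C6-O2 drops to a single bond. The carbon with the methyl group and the fluorine stays double-bonded to C6, outside the ring.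

So what did the forecaster make of this? The forecaster reasoned that the oxygen of the methoxy group would raise the electron density at C8 and make it the nucleophilic end, but that reason is mistaken: the methoxy group donates towards C5, and C8 is nucleophilic because of the ketene's own polarisation. It thought that C6 would be the electrophilic site, and it argued that the neighbouring fluorine would make C6 still more electron-poor. O2 was thought to be the nucleophile that would close the ring onto C5. The forecaster inferred that C8-C6 should be fairly advanced at the transition state, and that C5-O2 should trail well behind. The forecaster expected the pairing of these two ketenes to ease the climb, and it reasoned that the loss of two cumulene pi bonds and the four-membered ring would still cost energy. The forecaster judged that one bond fairly advanced and the other hardly started would put the transition state at a central position overall. The forecaster also guessed a value for the barrier and for both lengths.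

Now to the calculation. What does the step look like from end to end? The path has a single stage. The level is ωB97M-V/def2-TZVP//B3LYP-D3(BJ)/def2-SVP in the gas phase and the energies are given in electronic energy, unless something else is named; a barrier is counted from the complex of the two partners. Between the two ends the calculation finds a reaction energy in electronic energy between the minima at the two ends of the path at ωB97M-V/def2-TZVP//B3LYP-D3(BJ)/def2-SVP in the gas phase that comes to -48.3 kcal/mol. How high is the climb on the way there? Keeping the structures of the saddle point and of the minima on both sides as B3LYP-D3(BJ)/def2-SVP gave them, the barrier in electronic energy above the complex of the two partners in the gas phase is 8.3 kcal/mol at B3LYP-D3(BJ)/def2-SVP, 7.8 kcal/mol at B3LYP/6-31G(d), 6.5 kcal/mol at B3LYP-D3(BJ)/6-31G(d), 9.9 kcal/mol at M06-2X/6-311+G(d,p) and 9.7 kcal/mol at ωB97M-V/def2-TZVP. The blind forecast of 20.0 kcal/mol for the barrier in electronic energy above the complex of the two partners at ωB97M-V/def2-TZVP//B3LYP-D3(BJ)/def2-SVP in the gas phase lies 10.3 kcal/mol over the calculated value.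

Take the carbon-carbon bond next. Where the path ends, the calculation has C8-C6 at 1.52 Å at the product end of the path, and the optimised structure of the saddle point shows C8-C6 at 2.06 Å at the transition state. The forecast of 2.05 Å for C8-C6 is 0.01 Å shorter than the calculated value and counts as a hit. Ask the same of the carbon-oxygen bond: the path ends with C5-O2 at 1.39 Å at the product end of the path, and the saddle point has C5-O2 at 2.41 Å at the transition state. The forecast of 2.50 Å for C5-O2 is 0.09 Å longer than the calculated value and counts as a hit.

What does it cost to bring the partners into this geometry? The electronic distortion energy of partner A at B3LYP-D3(BJ)/def2-SVP in the gas phase, 9.7 kcal/mol, is smaller than that of partner B, 11.3 kcal/mol. Against that stands an electronic interaction energy of -17.9 kcal/mol between the two distorted partners at the transition state at B3LYP-D3(BJ)/def2-SVP in the gas phase. And the frontier orbitals, which pairing do you look at? The gap from the HOMO of partner B to the LUMO of partner A at B3LYP-D3(BJ)/def2-SVP, 4.5 eV, is larger than the gap from the HOMO of partner A to the LUMO of partner B at B3LYP-D3(BJ)/def2-SVP, 3.8 eV.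

Before we go on to charges and bonds, a word on terms: by bond order is meant the Wiberg bond order in the IAO basis, by charge the IAO charge, at B3LYP-D3(BJ)/def2-SVP. Does charge pass between the partners? Partner A has given up 0.32 e of charge at the transition state, and partner B has taken up 0.32 e of charge at the transition state.

How far have the bonds come? The calculation has a bond order of 0.33 for C8-C6 at the transition state and a bond order of 0.12 for C5-O2. For the two drawn double bonds, the structure shows a bond order of 1.32 for C8-C5 and a bond order of 1.65 for C6-O2. C8-C6 stands at 35% of its change in bond order, and C5-O2 stands at 11% of its change in bond order. The two forming bonds have made 23% of their change in bond order on average. The blind forecast that the transition state would be central does not hold: the transition state is early.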